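The forecaster could see the two drawn structures, the list of bonds that change, and the level and medium asked for; no energy, length or bond order of the calculation was available to it. The reaction is `[CH-:2]=[NH2+:5].[H]/N=C(\N)[N:4](C)[C:1](=O)O>>[H]/N=C(\N)[N:4](C)[CH:2]([C:1](=O)O)[NH2:5]`, and partner A is `[CH-:2]=[NH2+:5]`, which bears C2 and N5, and partner B is `[H]/N=C(\N)[N:4](C)[C:1](=O)O`, which bears C1 and N4. Read off the drawing, C2 bears a formal negative charge and N5 a formal positive one. C1 is the carbon of a carboxylic acid group and is bonded to N4, which also bears a methyl group and the guanidine carbon. In the product C2 stands between these two atoms: C2-C1 forms, C2-N4 forms, and N4-C1 breaks. The three reacting atoms therefore make a three-membered ring at the transition state.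

The forecaster reasoned that C2 would behave as the lone-pair carbon of a nucleophilic carbene pushed by N5. It thought that C1 was the only clearly electrophilic site of the other molecule, and it judged that site to be blunted by its neighbouring oxygen and nitrogen. The approach of C2 to C1 was therefore expected to lead the motion, while N4 was expected only to begin its swing toward C2. From this the forecaster inferred that the carbon-carbon contact should be the more developed one at the saddle point, and that the carbon-nitrogen contact should still be the longer of the two. The forecaster argued that a strong nucleophile meeting a moderate electrophile should give a barrier of the middle range. With forming and breaking bonds pictured at a like stage, the transition state was expected to be central.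

Now the calculation, beginning with geometry. The saddle point it locates shows C2-C1 at 1.98 Å and C2-N4 at 1.57 Å and N4-C1 at 1.47 Å at the transition state. For reference, the ends of the path have N4-C1 measuring 1.39 Å at the reactant end of the path and C2-N4 measuring 1.48 Å at the product end of the path. On the bonding, charges are IAO charges and bond orders are Wiberg bond orders in the IAO basis, at B3LYP-D3(BJ)/def2-SVP. By these bond orders, C2-N4 has made 81% of its change in bond order at the transition state, whereas C2-C1 has made 43% of its change in bond order. The forecast that C2-C1 would lead, as the shorter and more developed of the two contacts, does not hold. For the breaking bond, N4-C1 has made 26% of its change in bond order. As for the sequence, along the path C2-C1 lags behind C2-N4, and along the path the bonds change in one stage. Over all three, on average the three forming and breaking bonds stand at 50% of their change in bond order at the transition state.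

The question of the height of the saddle point needs a convention: what follows is electronic energy at ωB97M-V/def2-TZVP on geometries from B3LYP-D3(BJ)/def2-SVP in the gas phase wherever nothing else is named, with each barrier counted from the complex of the two partners. The calculation gives a 38.8 kcal/mol barrier in electronic energy above the complex of the two partners at ωB97M-V/def2-TZVP//B3LYP-D3(BJ)/def2-SVP in the gas phase. The step ends with a reaction energy of -38.1 kcal/mol in electronic energy between the minima at the two ends of the path at ωB97M-V/def2-TZVP//B3LYP-D3(BJ)/def2-SVP in the gas phase.

The verdicts can then be taken item by item. On the barrier: the blind forecast of 18.0 kcal/mol for the barrier in electronic energy above the complex of the two partners at ωB97M-V/def2-TZVP//B3LYP-D3(BJ)/def2-SVP in the gas phase came out 20.8 kcal/mol too low. On the carbon-carbon distance: the blind forecast of 1.95 Å for C2-C1 at the transition state came out 0.03 Å too short, which counts as a hit. On the carbon-nitrogen distance: the forecast of 2.35 Å for C2-N4 came out 0.78 Å too long. On the position of the saddle point: the blind forecast that the transition state would be central holds: the saddle point is central.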